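Which bonds have to be made and broken, named by their atom labels, in the step `C[C@:9]1(c2ccco2)[CH:1]=[CH:6][C:5]1=O>>C/[C:9](c1ccco1)=[CH:1]\[CH:6]=[C:5]=O`?

The step drawn here, read from left to right, is an electrocyclic ring opening of a cyclobutenone to a vinylketene.

C5-C9 has to break, and no bond forms between two atoms that are unbonded in the reactant. Three bonds between the reacting carbons change their drawn order: C6-C1 drops to a single bond, C5-C6 rises to a double bond, and C1-C9 rises to a double bond.

The reactant is a four-membered all-carbon ring that holds a ketone group and one carbon-carbon double bond. In this ring, C5 is the carbonyl carbon, bonded to C6 and C9, and C6 and C1 each carry one hydrogen. C9 carries a methyl group and a furan ring, attached through the furan carbon next to the furan oxygen, and it is a stereocentre as drawn.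

The product is an open chain in which C9, C1, C6 and C5 stand in a row. The chain ends in the ketene unit, where C5 holds two double bonds, one to C6 and one to oxygen. At the other end, C9 is an alkene carbon and is no stereocentre.

By reaction energy is meant the difference between the minima at the two ends of the path; the comparison is of electronic energies in the gas phase; one set of geometries, optimised at B3LYP-D3(BJ)/def2-SVP, serves both levels.

The reaction energy of this step is -9.3 kcal/mol at M06-2X/def2-TZVP, -5.6 kcal/mol at ωB97M-V/def2-TZVP: the reaction energy shifts by +3.7 kcal/mol.

For this class (127 counted steps), the same change of level shifts the reaction energy by +2.6 kcal/mol in the median, by +2.1 kcal/mol to +3.4 kcal/mol in eight of ten; among those counted, this step lies over that span.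

Given a further step of the class, the estimate of the reaction energy at ωB97M-V/def2-TZVP is the value at M06-2X/def2-TZVP plus 2.6 kcal/mol; 0.8 kcal/mol is the margin (how far that span reaches from its median); such a margin covers the move from one level to the other and says nothing of the error left at the second.

For this step the rule yields -9.3 kcal/mol plus 2.6 kcal/mol, that is -6.7 kcal/mol, against -5.6 kcal/mol at ωB97M-V/def2-TZVP; the difference, 1.1 kcal/mol, is outside the margin.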